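Two molecules meet, the diene `N#C/[CH:6]=[CH:3]/[CH:4]=[CH2:5]` and the thioketone `CC1(C)CC(C)(C)[C:7]1=[S:8]`. The diene has C3 and C4 as its inner carbons, C5 as its methylene end and C6 as the end that bears the cyano group. The thioketone is a four-membered carbon ring with two methyl groups on each of two opposite carbons; the other two ring positions are a methylene and the carbon that carries sulfur. The two ends of the diene must bond to the two atoms of C7-S8, and that can happen in two ways.

One path runs `N#C/[CH:6]=[CH:3]/[CH:4]=[CH2:5].CC1(C)CC(C)(C)[C:7]1=[S:8]>>CC1(C)CC(C)(C)[C:7]12[C@H:6](C#N)[CH:3]=[CH:4][CH2:5][S:8]2`. C6-C7 forms and C5-S8 forms, with sulfur arriving at the methylene end and the carbon with the cyano group bonded directly to C7. This is the sulfur at less substituted end path.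

The other path runs `N#C/[CH:6]=[CH:3]/[CH:4]=[CH2:5].CC1(C)CC(C)(C)[C:7]1=[S:8]>>CC1(C)CC(C)(C)[C:7]12[CH2:5][CH:4]=[CH:3][C@@H:6](C#N)[S:8]2`. C5-C7 forms and C6-S8 forms, with sulfur arriving at the carbon that holds the cyano group and the methylene end bonded to C7. This is the sulfur at more substituted end path.

The remaining bond changes are shared. C7-S8 drops to a single bond, C3-C4 rises to a double bond, and C6-C3 and C4-C5 drop to single bonds. On each path C7 ends as the atom common to the old ring and the new one. That leaves three questions open. How far has each path come at its transition state? What barrier does each path have? In what do the two transition states differ?

Progress comes to begin with. Bond orders are Wiberg bond orders in the IAO basis and charges are IAO charges, at B3LYP-D3(BJ)/def2-SVP. For the pair C6-C7 and C5-S8, on average the two forming bonds stand at 42% of their change in bond order at the transition state of the sulfur at less substituted end path. The transition state of the sulfur at less substituted end path is central. Which of these two bonds has come further? At the transition state of the sulfur at less substituted end path, C6-C7 is less advanced than C5-S8.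

Now the rival pair, C5-C7 and C6-S8. Here on average the two forming bonds stand at 35% of their change in bond order at the transition state of the sulfur at more substituted end path. The transition state of the sulfur at more substituted end path is early.

The energies come in at this point, and unless something else is named, barriers are counted from the separated molecules and given in electronic energy, in the gas phase, at ωB97M-V/def2-TZVP//B3LYP-D3(BJ)/def2-SVP. What do the two barriers come to? In the calculation, going from the sulfur at less substituted end path to the sulfur at more substituted end path raises the barrier in electronic energy above the separated molecules at ωB97M-V/def2-TZVP//B3LYP-D3(BJ)/def2-SVP in the gas phase by 1.9 kcal/mol, from 19.8 kcal/mol to 21.7 kcal/mol. The sulfur at less substituted end path is favoured over the sulfur at more substituted end path, of the paths computed.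

What about the two products? For these, the reaction energy in electronic energy between the separate, relaxed molecules of the two sides at ωB97M-V/def2-TZVP//B3LYP-D3(BJ)/def2-SVP in the gas phase on the sulfur at more substituted end path, -29.2 kcal/mol, is higher than that on the sulfur at less substituted end path, -32.0 kcal/mol.

What separates the two transition states? One measure is the balance between the two forming bonds on each path. The synchronicity at the transition state of the sulfur at less substituted end path, 0.56, is smaller than that at the transition state of the sulfur at more substituted end path, 0.89.

The charges come next, beginning with the carbon of the carbon-sulfur bond. The charge on C7 at the transition state of the sulfur at more substituted end path, -0.09 e, is more positive than that at the transition state of the sulfur at less substituted end path, -0.13 e. The diene ends belong here too. One transition state has C6 with a charge of -0.22 e at the transition state of the sulfur at less substituted end path and C5 with a charge of -0.25 e. The other has C5 with a charge of -0.24 e at the transition state of the sulfur at more substituted end path and C6 with a charge of -0.15 e.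

What does sulfur carry at these two points? The charge on S8 at the transition state of the sulfur at more substituted end path, -0.08 e, is more negative than that at the transition state of the sulfur at less substituted end path, 0.12 e. Does the charge on S8 at the transition state go along with the barrier here?

In this pair the lower barrier in electronic energy above the separated molecules at ωB97M-V/def2-TZVP//B3LYP-D3(BJ)/def2-SVP in the gas phase goes with the more positive charge on S8 at the transition state.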